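`CC(=O)N(C)[c:9]1[n:3][n:4][cH:8][n:5][n:11]1.[CH:10]#[CH:2]`

The ring carbon C9 of the azine carries an amide nitrogen, which in turn bears a methyl group and an acetyl group; the ring carbon C8, opposite C9, carries a hydrogen, and each of the two alkyne carbons, C10 and C2, also carries a hydrogen: `CC(=O)N(C)[c:9]1[n:3][n:4][cH:8][n:5][n:11]1.[CH:10]#[CH:2]>>CC(=O)N(C)[C@:9]12[N:3]=[N:4][C@H:8]([N:5]=[N:11]1)[CH:2]=[CH:10]2`. As drawn, from left to right, this step is a Diels-Alder reaction of an azine with an alkyne.

The left-hand side holds two molecules. The azine `CC(=O)N(C)[c:9]1[n:3][n:4][cH:8][n:5][n:11]1` is a tetrazine, a six-membered ring whose four nitrogens stand in two adjacent pairs, N3 with N4 and N5 with N11, and the alkyne `[CH:10]#[CH:2]` is ethyne. The right-hand side holds one molecule, `CC(=O)N(C)[C@:9]12[CH:10]=[CH:2][C@H:8]([N:4]=[N:3]1)[N:5]=[N:11]2`, which contains every atom of both reactants. Two bonds form, C9-C10 and C8-C2, and they tie the two ends of the alkyne to the two opposite ring carbons. No bond breaks as drawn. C10-C2, a triple bond in ethyne, drops to a double bond. Within the former ring, C9-N3, C9-N11, N4-C8 and N5-C8 each drop to a single bond, while N3-N4 and N11-N5 each rise to a double bond. C9 and C8 become bridgehead atoms, each with four single bonds, and both are drawn as stereocentres. Three bridges of two atoms each link them: N3-N4, N11-N5 and C10-C2.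

In this class two molecules become one; the level is B3LYP-D3(BJ)/def2-SVP in the gas phase, for geometries and harmonic frequencies too; both reaction energies are differences between the separate, relaxed molecules of the two sides, product side less reactant side; free energies are for ideal gases at 298.15 K, each species at 1 atm; the entropy term of a correction is minus that temperature times the change of entropy, so a loss of entropy gives it a plus sign. This step's reaction energy is -35.6 kcal/mol in electronic energy and -20.4 kcal/mol in free energy: a correction of +15.2 kcal/mol. By itself the entropy term is +13.2 kcal/mol: of two molecules' translation and rotation only one molecule's is left in the product; beside the entropy term stands +2.0 kcal/mol of zero-point energy and thermal enthalpy. Over 30,148 computed steps of every class in which two molecules become one (up to 28 non-hydrogen atoms), the median of the corrections is +18.1 kcal/mol and four in five fall between +16.0 kcal/mol and +19.8 kcal/mol; a step of an unknown class can go by the rule by the count of molecules: add 18.1 kcal/mol to its electronic reaction energy, with a margin of 2.1 kcal/mol. That count is mostly of cycloadditions, though, and a whole class of any kind can lie outside its margin, often at about 15 kcal/mol. Counting this class alone, 182 steps give a median correction of +17.7 kcal/mol, four in five between +15.7 kcal/mol and +19.3 kcal/mol; this step lies under that range. With the class known, add 17.7 kcal/mol to a further step's electronic reaction energy to get the one in free energy, with a margin of 2.0 kcal/mol, and at least four in five of the counted corrections lie that near the median; such a margin covers the correction alone and says nothing of how accurate either reaction energy is. For this step the estimate by the count of molecules is -17.5 kcal/mol, the computed value -20.4 kcal/mol: 2.9 kcal/mol away, outside the count's margin of 2.1 kcal/mol. The class's rule, worked likewise: -35.6 kcal/mol plus 17.7 kcal/mol gives -17.9 kcal/mol, and that lies 2.5 kcal/mol from the computed -20.4 kcal/mol, outside the class's margin of 2.0 kcal/mol; on this step the class's rule is the closer of the two.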